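Start with the drawing, `C/[CH:9]=[C:4](C)\[C:3](O)=[CH:6]/O`, and walk along its carbon chain with me. C9 is joined to C4 by a double bond, C4 to C3 by a single bond, and C3 to C6 by a double bond. What sits on these four atoms? C9 carries a methyl group and a hydrogen. C4 carries a methyl group. C3 carries a hydroxyl group. C6 carries a hydroxyl group and a hydrogen. Now look at the product, `C[CH:9]1[C:4](C)=[C:3](O)[CH:6]1O`. The chain ends C6 and C9 are joined there, so a ring of four carbons has closed.

Which bonds must change for that? C6-C9 forms. C3-C6 drops to a single bond. C4-C9 drops to a single bond. C3-C4 rises to a double bond. Every substituent stays on its own carbon.

What would you say with nothing but these drawings in front of you? A forecaster who saw only the structures reasoned that two conjugated double bonds would be traded for one double bond, one single bond and a small ring, so the closure should cost a good deal of energy. It thought that the hydroxyl group on C6 would take something off the barrier of the bare parent diene, and it thought that the four substituents packed on the compact ring would push the other way. The forecaster concluded that the barrier would end up somewhat under that of the unsubstituted case. Since the closure was expected to run against the energy, the forecaster argued that the transition state should look like the ring, that is, late. It pictured the making of the new bond and the shift of the double bonds as one coupled motion, so the path was expected to run in one stage.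

Now we follow the path itself, and two conventions come ahead of the numbers. On the energies, what follows is electronic energy at B3LYP-D3(BJ)/def2-SVP in the gas phase wherever nothing else is named, with each barrier counted from the minimum at the reactant end of the path. On the electronic bookkeeping, charges are IAO charges and bond orders are Wiberg bond orders in the IAO basis.

Where do the two chain ends stand at the start of the stretch? Keep your eye on the gap between C6 and C9: 2% into the stretch of the path in which the bonds change, the electronic energy at B3LYP-D3(BJ)/def2-SVP in the gas phase stands at 22.9 kcal/mol above the minimum at the reactant end of the path; C6-C9 is 2.82 Å long (bond order 0.10).

How high is the top? The saddle point, in which the reacting atoms form a ring of four atoms, stands at a barrier of 48.8 kcal/mol in electronic energy above the minimum at the reactant end of the path at B3LYP-D3(BJ)/def2-SVP in the gas phase. A second functional on the same geometry returns a barrier of 50.7 kcal/mol in electronic energy above the minimum at the reactant end of the path at ωB97M-V/def2-TZVP//B3LYP-D3(BJ)/def2-SVP in the gas phase. Regarding the height, the blind forecast of 41.0 kcal/mol for the barrier in electronic energy above the minimum at the reactant end of the path at B3LYP-D3(BJ)/def2-SVP in the gas phase came out 7.8 kcal/mol too low.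

Where on the stretch is that top? In the calculation, the transition state lies at 54% of the stretch of the path in which the bonds change. The blind forecast that the transition state would be late does not hold: judged by how far the bond changes have come, the transition state is central.

Beyond the top, look at the same pair of atoms once again: 73% into the stretch of the path in which the bonds change, the electronic energy at B3LYP-D3(BJ)/def2-SVP in the gas phase stands at 41.6 kcal/mol above the minimum at the reactant end of the path; C6-C9 is 2.06 Å long (bond order 0.72).

One question is left, the shape of the whole path, and here the blind forecast that the path would run in one stage holds: the path has a single stage.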